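`COC(=O)[C:3]1=[C:5](c2cccnc2)[O:6][C:1](=[O:9])[C:2]1=[O:8]`

The forecaster pictured the five-membered ring first, with C1 held in it by two bonds, one to O6 and one to C2. The step as drawn is `COC(=O)[C:3]1=[C:5](c2cccnc2)[O:6][C:1](=[O:9])[C:2]1=[O:8]>>COC(=O)[C:3]([C:5](c1cccnc1)=[O:6])=[C:2]=[O:8].[C-:1]#[O+:9]`. As drawn, from left to right, this step is a loss of carbon monoxide from a furan-2,3-dione to an alpha-oxoketene. What can be read off the drawing before anything is computed? C3 bears the ester group, C5 bears the pyridyl ring and O6, and C2 carries O8. Two bonds break, O6-C1 and C1-C2, and C1 leaves with O9 as carbon monoxide. In the open chain left behind, O6-C5 gains double-bond character, C3-C5 drops to a single bond and C2-C3 rises to a double bond, while in the departing carbon monoxide C1-O9 rises to a triple bond. What has to be known is how far each breaking bond has stretched at the saddle point, what that point looks like, and how high it lies.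

The forecaster reasoned that the carbon-carbon bond would break ahead of the carbon-oxygen bond. It expected the ester group on C3 and the enone system running to the pyridyl ring to stabilise the ketene carbon as it developed. It argued that the lone pairs of O6 would hold C1 by a stronger ester-type bond. The forecaster concluded that C1-C2 would stretch substantially at the transition state and that O6-C1 would lengthen much less. It reasoned that the barrier would come from two bonds weakening at once. It expected the ester and the aryl conjugation to lower that barrier somewhat, since they should stabilise the ketene and the aroyl carbonyl as these formed. The forecaster judged that cleavage would be advanced for one bond and modest for the other, and that the transition state would be central.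

Is there a genuine saddle point between the two sides? The structure the calculation locates there carries a single imaginary frequency of 253i cm-1. What happens to the carbon-carbon bond on the way to it? The path sets out from a C1-C2 distance of 1.55 Å at the reactant end of the path and arrives at a C1-C2 distance of 2.08 Å at the transition state. The forecast of 2.10 Å for C1-C2 is 0.02 Å longer than the calculated value and counts as a hit. The ring bond to oxygen runs from an O6-C1 distance of 1.39 Å at the reactant end of the path to an O6-C1 distance of 2.08 Å at the transition state. The forecast of 1.80 Å for O6-C1 is 0.28 Å shorter than the calculated value.

A distance alone leaves a question open: how much bonding remains at that point? Here by bond order is meant the Wiberg bond order in the IAO basis, by charge the IAO charge, at B3LYP-D3(BJ)/def2-SVP. The bond order of C1-C2 at the transition state, 0.36, is larger than that of O6-C1, 0.23. The departing unit has a C1-O9 bond order of 2.40 at the transition state, while the chain shows a C2-O8 bond order of 1.99 and a C2-C3 bond order of 1.37. Around C5 the saddle point has an O6-C5 bond order of 1.61 and a C3-C5 bond order of 1.13. And the charge on the leaving carbon? The calculation pairs 0.47 e on C1 at the reactant end of the path with 0.27 e on C1 at the transition state.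

How far have the two breaking bonds come? O6-C1 has covered 76% of the way to its product bond order, and C1-C2 has covered 59% of the way to its product bond order. The blind forecast that C1-C2 would break ahead of O6-C1 does not hold. The two breaking bonds have made 68% of their change in bond order on average, with a synchronicity of 0.87 at the transition state. What does the motion across the saddle consist of? Of the stretching of the two breaking bonds in the imaginary mode, C1-C2 makes up 64%. The path has a single stage, and along the path O6-C1 changes before C1-C2. The blind forecast that the transition state would be central does not hold: the saddle point is late.

Energies come next, and energies are given in electronic energy at M06-2X/def2-TZVP//B3LYP-D3(BJ)/def2-SVP in the gas phase, unless something else is named, and a barrier is counted from the reactant at its lowest located minimum. The two sides of the step stand apart by a reaction energy of 11.7 kcal/mol in electronic energy between the separate, relaxed molecules of the two sides at M06-2X/def2-TZVP//B3LYP-D3(BJ)/def2-SVP in the gas phase. What does a surrounding continuum do to the climb? Going from the gas phase to the SMD (solvation model based on density) continuum model of acetonitrile at B3LYP-D3(BJ)/def2-SVP, in electronic energy, raises the barrier, counted from the reactant at its lowest located minimum, by 2.6 kcal/mol. For the other medium, going from the gas phase to the SMD (solvation model based on density) continuum model of toluene at B3LYP-D3(BJ)/def2-SVP, in electronic energy, raises the barrier, counted from the reactant at its lowest located minimum, by 1.9 kcal/mol. And how high is the climb itself, method by method? Keeping the structures of the saddle point and of the minima on both sides as B3LYP-D3(BJ)/def2-SVP gave them, the barrier in electronic energy above the reactant at its lowest located minimum in the gas phase is 30.1 kcal/mol at B3LYP-D3(BJ)/def2-SVP, 29.4 kcal/mol at B3LYP/6-31G(d), 30.7 kcal/mol at M06-2X/6-31G(d), 27.5 kcal/mol at ωB97M-V/def2-TZVP and 28.4 kcal/mol at M06-2X/def2-TZVP. The blind forecast of 33.0 kcal/mol for the barrier in electronic energy above the reactant at its lowest located minimum at M06-2X/def2-TZVP//B3LYP-D3(BJ)/def2-SVP in the gas phase lies 4.6 kcal/mol over the calculated value.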